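Which bonds have to change in `COC(=O)[C:6]1=[CH:2][C@@H:4]2[C@H](C(F)(F)F)[C@H](C)[C@H:5]1[O:9][C:7]2=O>>COC(=O)[C:6]1=[CH:5][C@@H](C)[C@@H](C(F)(F)F)[CH:4]=[CH:2]1.O=[C:7]=[O:9]`, and what does the calculation give for its barrier?

C4-C7 and C5-O9 are the two bonds that have to break, and no pair of atoms that stands apart in the reactant has to be joined. The step drawn here, read from left to right, is a retro-Diels-Alder loss of carbon dioxide from the bicyclic adduct of a 2-pyrone and an alkene. The reactant is a bicyclic lactone. Its carbocycle is a six-membered ring that runs from C6 to C2 and C4, then to the carbon bearing the trifluoromethyl group, then to the carbon bearing the methyl group, then to C5 and back to C6. A bridge of two atoms, C7 and O9, spans C4 and C5: C7 is the carbonyl carbon of the lactone, bonded to C4 and O9, and O9 is bonded to C5. C2 and C6 share the one double bond of the carbocycle. C6 carries the methyl ester group, while C2, C4 and C5 each carry one hydrogen. Breaking C4-C7 and C5-O9 frees the bridge as carbon dioxide, in which O9-C7 rises to a double bond beside the carbonyl oxygen of C7. The other product is a cyclohexadiene built from the six atoms of the carbocycle. C4-C2 rises to a double bond, C6-C5 rises to a double bond, and C2-C6 drops to a single bond. The diene unit runs C5, C6, C2, C4.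

Every barrier is taken from the reactant at its lowest located minimum; the geometries are those optimised in the gas phase, and a solvent model enters by single-point energies on them; the level is B3LYP-D3(BJ)/def2-SVP throughout, and the kind of energy is electronic. For this step the calculation gives a barrier of 32.5 kcal/mol in a conductor-like polarizable continuum model of acetonitrile and of 32.8 kcal/mol in the SMD (solvation model based on density) continuum model of acetonitrile: the change of model shifts the barrier by +0.3 kcal/mol. Looking at all 400 counted steps of this class, eight of ten shifts lie from +0.1 kcal/mol to +0.4 kcal/mol, around a median of +0.3 kcal/mol; this step is one of the counted; it lies within that span. Should a further step of the class come up, its barrier in the conductor-like model of acetonitrile plus 0.3 kcal/mol stands for the one in the SMD model of acetonitrile, the margin being 0.2 kcal/mol, the farthest that the span runs from its median; the margin speaks of the shift alone and leaves open whether either model is right; more than half of the median shift is margin here (0.2 kcal/mol of 0.3 kcal/mol): the direction carries to a further step, the size much less so. For the step at hand, 32.5 kcal/mol plus 0.3 kcal/mol gives 32.8 kcal/mol, the very value computed in the SMD model of acetonitrile, to the tenth; had nothing been added, 0.3 kcal/mol would lie between the two.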